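Bonds to break and bonds to make, labels as in `F[C:5]1=[CH:10][C@@H:7]2[CH:1]=[CH:9][C@H:8]1[CH2:6][CH2:4]2>>F[c:5]1[cH:10][cH:7][cH:1][cH:9][cH:8]1.[CH2:6]=[CH2:4]`. As drawn, from left to right, this step is a retro-Diels-Alder loss of an alkene from a bicyclooctadiene to an arene.

The reactant, `F[C:5]1=[CH:10][C@@H:7]2[CH:1]=[CH:9][C@H:8]1[CH2:6][CH2:4]2`, is a fluorinated bicyclooctadiene with C7 and C8 as its two bridgeheads, each bearing one hydrogen. Three two-carbon bridges join them. One is C10 and C5, double-bonded to each other, with C10 on C7 and C5 on C8. One is C1 and C9, also double-bonded, with C1 on C7 and C9 on C8. The third is the saturated bridge of two methylene groups, C4 and C6, with C4 on C7 and C6 on C8. Each pair of bridges closes a six-membered ring with C7 and C8. Fluorine sits on C5, and C10, C1 and C9 each bear one hydrogen.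

Two bonds break: C7-C4 and C8-C6, the links of the methylene bridge to the bridgeheads. None forms as drawn; every other change is a change of order between atoms already bonded. C6-C4, single in the reactant, rises to a double bond, and that pair of carbons, each bearing two hydrogens, is the ethene `C=C`. In the ring of C7, C10, C5, C8, C9 and C1, the bonds C7-C10, C7-C1, C5-C8 and C8-C9, single as drawn, each gain double-bond character, and C10-C5 and C9-C1 go from drawn double bonds to ring bonds of the arene. That ring is what is new in fluorobenzene, `F[c:5]1[cH:10][cH:7][cH:1][cH:9][cH:8]1`: C7 and C8 keep nothing of the methylene bridge and bear their hydrogens alone, with fluorine on C5.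

B3LYP-D3(BJ)/def2-SVP, gas phase, for energies, geometries and harmonic frequencies alike; in this class one molecule passes through the saddle point, and both barriers count from the reactant at its lowest located minimum. Zero-point energy is what a molecule's vibrations keep at absolute zero; a barrier takes in its change from starting point to saddle point. The barrier goes from 29.0 kcal/mol in electronic energy to 26.3 kcal/mol with zero-point energy: by -2.7 kcal/mol. 113 reactions of the class are counted: their median correction is -2.7 kcal/mol, and four of five run from -3.0 kcal/mol to -2.5 kcal/mol. For a further reaction of the class: its electronic barrier less 2.7 kcal/mol, margin 0.3 kcal/mol: enough in at least four of five counted reactions. For this reaction the median correction gives 26.3 kcal/mol, the computed barrier 26.3 kcal/mol: a gap of 0.0 kcal/mol, inside the margin.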